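`O=Cc1ccc([C:9]#[N+:2][S-:8])cc1.[CH:7]#[CH:3]`

The question is what the aryl nitrile sulfide does with ethyne and how high the barrier of that step is.

C9 carries a benzene ring, and that ring carries a formyl group para to the bond to C9. N2 stands between C9 and S8 and bears the formal positive charge, while S8 bears the formal negative charge and has no other substituent. C7 and C3 of ethyne each bear one hydrogen and nothing else.

The reaction as drawn is `O=Cc1ccc([C:9]#[N+:2][S-:8])cc1.[CH:7]#[CH:3]>>O=Cc1ccc(-[c:9]2[n:2][s:8][cH:3][cH:7]2)cc1`.

The chain C9, N2, S8 has two ends, C9 and S8, and ethyne has two carbons, C7 and C3, so each end of the chain takes one carbon of ethyne. C9-C7 forms and S8-C3 forms, and these are the two new bonds of the step. As drawn, no bond breaks. The triple bond C9-N2 ends as a ring bond of the product, and the triple bond C7-C3 does too. The formal charges on N2 and S8 are gone in the product, and the chain atoms stay bonded in their drawn sequence, C9 to N2 and N2 to S8.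

The product `O=Cc1ccc(-[c:9]2[cH:7][cH:3][s:8][n:2]2)cc1` holds a five-membered ring, an isothiazole, whose nitrogen and sulfur are neighbours. Going round that ring, the atoms run C9, N2, S8, C3, C7 and back to C9. The benzene ring now stands on the ring carbon C9, next to nitrogen, and C7 is the neighbour on its other side. S8 has C3 as its new carbon neighbour, and both former ethyne carbons keep their hydrogens. The formyl group stands unchanged at its para position, and no bond at it is touched in the drawn change. What remains is the height of the barrier to this ring closure.

Energies are electronic, at B3LYP-D3(BJ)/def2-SVP; the barrier is counted from the complex of the two partners; each number in a solvent rests on single points at the gas-phase geometries and is set against the gas phase; 0.5 kcal/mol or less counts as about the same.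

For this ring closure the calculation finds a barrier of 12.3 kcal/mol in the gas phase.

In acetonitrile the conductor-like model raises the barrier by 0.4 kcal/mol and SMD leaves it unchanged to the tenth of a kcal/mol: both count as about the same as in the gas phase.

In toluene the conductor-like model raises the barrier by 0.2 kcal/mol and SMD raises it by 0.2 kcal/mol: both count as about the same as in the gas phase.

Between the two solvents in the conductor-like model the barrier differs by 0.2 kcal/mol, which counts as about the same.

The charges are IAO charges.

The labelled atoms are C9, N2 and S8 of the nitrile sulfide chain and C7 and C3 of ethyne; at them C9-C7 and S8-C3 form, and the triple bonds C9-N2 and C7-C3 end as ring bonds.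

At the transition state the labelled atoms bear about as much charge, signs aside, as at the reactant end of the path.

Take 100 steps computed alike whose labelled atoms bear about as much charge, signs aside, at the transition state: acetonitrile in the conductor-like model lowers the barrier in 47 of them, leaves it about the same in 35 and raises it in 18; this step is among the 35 with about the same barrier; in SMD acetonitrile leaves this step's barrier about the same.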